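`CCC[C-:7]([N+:10]#[C:6]C)[CH:3]=[C:8](C)[CH3:9]`

The reaction as drawn puts a propyl group on C7 and a methyl group on C6, with N10 between those two carbons: `CCC[C-:7]([N+:10]#[C:6]C)[CH:3]=[C:8](C)[CH3:9]>>CCC[C:7](/[N:10]=[CH:6]/C)=[CH:3]/[C:8](C)=[CH2:9]`. The step drawn here, read from left to right, is a [1,6] shift of hydrogen from a methyl group, cis to the dipole on the far carbon of the vinyl group, to the nitrile carbon of a C-vinyl nitrile ylide, giving a 2-azatriene. In the ylide, C7 bears the formal negative charge and N10 the formal positive charge, and a triple bond joins N10 to C6. C7 also carries C3, a carbon with one hydrogen and a double bond to C8. C8 bears two methyl groups, and one of them, C9, holds H9. H9 passes from C9 to C6: the C9-H9 bond breaks and the C6-H9 bond forms. C9-C8 rises to a double bond, which leaves C9 as a methylene end with two hydrogens. C8-C3 drops to a single bond, and C3-C7 rises to a double bond. The carbon-nitrogen triple bond of the ylide is a double bond in the product, where C6 carries the former H9 and its methyl group. The product is drawn with neither formal charge. A solvent model enters by single points alone, on the geometries optimised in the gas phase; the zero of every barrier is the reactant at its lowest located minimum; all barriers rest on electronic energies from B3LYP-D3(BJ)/def2-SVP. In a conductor-like polarizable continuum model of acetonitrile this step's barrier is 12.1 kcal/mol; in the SMD (solvation model based on density) continuum model of acetonitrile it is 12.9 kcal/mol; that makes a shift of +0.8 kcal/mol. Taking the 166 counted steps of the class together, the barrier shifts by a median of +0.6 kcal/mol, in eight of ten steps by +0.5 kcal/mol to +0.8 kcal/mol; this step, itself counted, lies at the upper edge of that span. For a further step that belongs to this class, the barrier in the conductor-like model of acetonitrile plus 0.6 kcal/mol serves as the estimate of the one in the SMD model of acetonitrile, the margin being 0.2 kcal/mol, the farthest that the span runs from its median; the margin tells how well the one model's barrier can stand in for the other's, nothing on either model's accuracy. Taking this step as the case, 12.1 kcal/mol plus 0.6 kcal/mol is 12.7 kcal/mol; computed in the SMD model of acetonitrile, the barrier is 12.9 kcal/mol, and that leaves 0.2 kcal/mol, inside the margin; without the 0.6 kcal/mol of the rule the gap is 0.8 kcal/mol.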